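The reactant `[H]/N=[C:2]1\[CH2:3][NH:5][C:6]1=O` is a ring of four atoms. C2 carries an exocyclic imine nitrogen, C6 carries the carbonyl oxygen, N5 bears one hydrogen, and C3 is a methylene group. C3 is joined to both C2 and N5, and C6 is joined to both C2 and N5. With labels the step is `[H]/N=[C:2]1/[C:6](=O)[NH:5][CH2:3]1>>[NH:5]=[CH2:3].N=[C:2]=[C:6]=O`.

Which bonds must change? C3-C2 breaks and N5-C6 breaks. That cuts the ring into two pieces, `[CH2:3]=[NH:5]` from N5 and C3, and `N=[C:2]=[C:6]=O` from C2 and C6. C3-N5 rises to a double bond, and C6-C2 rises to a double bond. The four ring atoms are also the four reacting atoms of the transition state.

What would one expect from the structures alone? The forecaster reasoned that N5-C6 is an amide bond held by donation of the nitrogen lone pair into the carbonyl group, and it reasoned that this bond would be reluctant to stretch. To the forecaster C3-C2 was a plain single bond, which should give way more readily. It thought that the charge building up could be taken up by the oxygen on one side and by the ring nitrogen on the other. The forecaster therefore expected C3-C2 to change before N5-C6. It expected a single transition state on a path that would run in two stages.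

The forecaster judged that the products would lie high in energy, so the transition state should be late. The forecaster argued that trading two single bonds for two new double bonds in small fragments should cost a good deal of energy, and it guessed a barrier on those grounds.

Two conventions come before the numbers. For the energies, barriers are counted from the minimum at the reactant end of the path; unless something else is named they are given in electronic energy, in the gas phase, at B3LYP-D3(BJ)/def2-SVP. For the bonds, the charges are IAO charges and the bond orders are of Wiberg's kind, in the IAO basis.

Where do the two breaking bonds stand near the start of the stretch? The calculation gives a point there: at 2% of the stretch of the path in which the bonds change the electronic energy at B3LYP-D3(BJ)/def2-SVP in the gas phase is 13.0 kcal/mol above the minimum at the reactant end of the path, with C3-C2 at 1.64 Å (bond order 0.91), N5-C6 at 1.41 Å (1.09).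

The place to look at next is the region around the top of the path. The calculation shows that at 75% of that stretch the energy is 70.6 kcal/mol, with C3-C2 at 2.34 Å (bond order 0.21), N5-C6 at 2.07 Å (0.29).

Where does the transition state lie? According to the calculation, the transition state comes at 71% of the stretch of the path in which the bonds change. On its position: the blind forecast that the transition state would be late holds: judged by how far the bond changes have come, the transition state is late.

Do the two bonds go one after the other? In the calculation C3-C2 is half changed at 53% of the stretch of the path in which the bonds change, and N5-C6 is half changed at 49% of that stretch. At the top, N5-C6 and C3-C2 are about equally far along at the transition state. On the sequence: the blind forecast that C3-C2 would change before N5-C6 along the path stays open: the calculation does not settle it. On the shape of the path: the forecast that the path would run in two stages does not hold: the path has a single stage.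

How high is the top? The calculation gives a barrier of 70.8 kcal/mol in electronic energy above the minimum at the reactant end of the path at B3LYP-D3(BJ)/def2-SVP in the gas phase. With the second method on the same geometry it gives a barrier of 73.1 kcal/mol in electronic energy above the minimum at the reactant end of the path at ωB97M-V/def2-TZVP//B3LYP-D3(BJ)/def2-SVP in the gas phase. On the height: the blind forecast of 48.0 kcal/mol for the barrier in electronic energy above the minimum at the reactant end of the path at B3LYP-D3(BJ)/def2-SVP in the gas phase came out 22.8 kcal/mol too low.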